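Question: for the step `C=[C:8](/[N:1]=[N:6]/N)[C:5](C)=O>>C=[C:8]=[N:1][N:6](N)[C:5](C)=O`, what does a forecast made from the structures alone say about the barrier, the two partial bonds and the position of the transition state, and what does the calculation give for each?

The forecaster could see the two drawn structures, the list of bonds that change, and the method and medium to be used. It saw no computed energy, no length and no bond order. The reactant `C=[C:8](/[N:1]=[N:6]/N)[C:5](C)=O` carries an acetyl group on C8, and C8 also bears a terminal methylene group and the nitrogen N1. N1 is doubly bonded to N6, and N6 carries an amino group. In the product `C=[C:8]=[N:1][N:6](N)[C:5](C)=O` the acetyl carbon C5 sits on N6. C8 stands in the middle of a cumulated chain running from the methylene carbon to N1. Read off the drawings, C5-N6 forms and C5-C8 breaks. C8-N1 rises to a double bond, while N1-N6 drops to a single bond. The reacting atoms C5, C8, N1 and N6 form a ring of four atoms at the transition state.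

The forecaster reasoned that the lone pair on N6 would attack the carbonyl carbon C5. It thought that the neighbouring amino nitrogen would enrich this lone pair, and that the carbonyl oxygen could take up charge as the new bond grew. The forecaster pictured C5 as partly attached to both N6 and C8 on the way across. It judged the bond from C5 to C8 to be strong, and it expected this bond to weaken only as the pi system of the two nitrogens moved toward C8. The forecaster argued that N6 could begin to bond before the carbon-carbon bond was much stretched, so the forming bond should be the shorter of two long partial bonds. The small ring was expected to be costly, and the product was expected to lie somewhat above the reactant. The forecaster concluded that these factors would balance to place the transition state in the middle of the path. From the same considerations it guessed the height of the barrier.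

Now the geometry of the optimised saddle point, beginning with the new bond. The migrating carbon has C5-N6 at 1.59 Å at the transition state, and at the end of the journey the same pair of atoms has C5-N6 at 1.42 Å at the product end of the path. For this distance, the blind forecast of 1.85 Å for C5-N6 at the transition state came out 0.26 Å too long. The bond being given up starts with C5-C8 at 1.52 Å at the reactant end of the path, and the saddle point has C5-C8 at 2.22 Å at the transition state. The forecast of 1.95 Å for C5-C8 came out 0.27 Å too short.

How far have the two bonds come? A word on the measure: the charges are IAO charges and the bond orders are of Wiberg's kind, in the IAO basis, at B3LYP-D3(BJ)/def2-SVP. By this measure the saddle point shows a C5-N6 bond order of 0.71 at the transition state and a C5-C8 bond order of 0.31. In terms of progress, C5-N6 has made 67% of its change in bond order, and C5-C8 has made 69% of its change in bond order. The comparison between them is that C5-C8 and C5-N6 are about equally far along at the transition state. The two bonds that only change their order stand at a C8-N1 bond order of 1.28 at the transition state and an N1-N6 bond order of 1.52. Regarding the place of the saddle point on the path, the blind forecast that the transition state would be central does not hold: this is a late transition state.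

What remains is the energy, and its convention comes with it: barriers are counted from the minimum at the reactant end of the path; unless something else is named they are given in electronic energy, in the gas phase, at ωB97M-V/def2-TZVP//B3LYP-D3(BJ)/def2-SVP. From one minimum to the other the calculation finds a 19.1 kcal/mol reaction energy in electronic energy between the minima at the two ends of the path at ωB97M-V/def2-TZVP//B3LYP-D3(BJ)/def2-SVP in the gas phase. The climb to the four-atom ring comes out as a 70.2 kcal/mol barrier in electronic energy above the minimum at the reactant end of the path at ωB97M-V/def2-TZVP//B3LYP-D3(BJ)/def2-SVP in the gas phase. Set against that figure, the blind forecast of 36.0 kcal/mol for the barrier in electronic energy above the minimum at the reactant end of the path at ωB97M-V/def2-TZVP//B3LYP-D3(BJ)/def2-SVP in the gas phase came out 34.2 kcal/mol too low.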